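Drawn as `N#CC[C@H:5]([CH:8]=[CH2:3])[S:6][C:1]#[N:7]>>N#CC/[CH:5]=[CH:8]/[CH2:3][N:7]=[C:1]=[S:6]`, the reaction starts from a nitrile-bearing thiocyanate whose stereogenic carbon is C5. C5 carries one hydrogen, a cyanomethyl group, the vinyl group made up of C8 and C3, and the sulfur S6. S6 is joined to C1, and C1 is triple-bonded to the terminal nitrogen N7. C3 is an unsubstituted methylene end, and C8, next to it, bears one hydrogen and links the vinyl group to C5. At the transition state the atoms N7, C1, S6, C5, C8 and C3 form a ring of six atoms. N7-C3 forms as S6-C5 breaks. C8-C3 drops to a single bond, and C5-C8 rises to a double bond, drawn trans in the product. C1-S6 rises to a double bond, and N7-C1 drops from a triple to a double bond. The product is an isothiocyanate: the methylene carbon C3 now bears N7, and S6 is terminal, bonded to C1 alone.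

For this reaction's class there is a card (the numbers of one class's reactions, counted together), made from 35 reactions that we computed ourselves; as drawn, each is a [3,3]-sigmatropic rearrangement of an allylic cyanate or thiocyanate to an isocyanate or isothiocyanate; they all start from an allyl thiocyanate; the card takes, of each reaction, the path that forms the new stereogenic double bond in the (E) form. Electronic energies throughout, at ωB97M-V/def2-TZVP//B3LYP-D3(BJ)/def2-SVP in the gas phase; barriers are measured from the minimum at the reactant end of the path. On the card the middle eight tenths of the barriers run from 22.5 kcal/mol to 25.4 kcal/mol, around a median of 22.8 kcal/mol. For a member left out, the estimate by the others' median lies 1.0 kcal/mol from its calculated barrier on the mean; it comes within two kcal/mol for 74% of the members. This reaction's own estimate, made without it, is 22.8 kcal/mol. Computed, this reaction's barrier comes to 25.2 kcal/mol. This barrier lies inside the span in which eight of ten of the card's barriers lie. By 2.4 kcal/mol the estimate is too low: a miss larger than the card's mean error, 1.0 kcal/mol. At the saddle point, N7-C3: between 2.16 Å and 2.25 Å in eight of ten of the card's reactions, 2.24 Å by the card's estimate, 2.17 Å in the calculation; S6-C5: between 2.60 Å and 2.69 Å in eight of ten of the card's reactions, 2.65 Å by the card's estimate, 2.58 Å in the calculation.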